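`C1C[N+:8]([O-:5])=[CH:2]C1.CCC[C:9]#[N:3]>>CCC[C:9]1=[N:3][C@@H:2]2CCC[N:8]2[O:5]1`

`C1C[N+:8]([O-:5])=[CH:2]C1.COC[C:9]#[N:3]>>COC[C:9]1=[N:3][C@H:2]2CCC[N:8]2[O:5]1`

The two reactions drawn here belong to one class: read from left to right, each is a 1,3-dipolar cycloaddition of a nitrone to a cyano group.

What stays the same in both reactions is the nitrone: a five-membered ring of N8, C2 and three methylene carbons, with C2 double-bonded to N8, which carries a formal positive charge, and O5 on N8 with a formal negative charge. C2 bears one hydrogen. The partner in each case carries a cyano group, C9 triple-bonded to N3. Two bonds form, C2-N3 and O5-C9, and no bond is drawn as breaking. In the same step C2-N8 drops to a single bond, and N3-C9 is drawn double in the product. The one group that is changed sits on C9, an atom that gains a bond: the propyl member carries a straight chain of three carbons there, and the methoxymethyl member carries a methylene joined through an oxygen to a methyl group. Neither group takes part in the bonds that form. Each product is a bicycle of two five-membered rings sharing C2-N8. The new ring runs through C9, N3, C2, N8 and O5, and the original ring keeps its three methylene carbons. C9 retains its group in each product.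

The level B3LYP-D3(BJ)/def2-SVP and the gas phase apply to every barrier here; a barrier means, for both members, the height above the separated molecules; no structure is optimised anew for the other kind of energy: geometries and harmonic frequencies are those of B3LYP-D3(BJ)/def2-SVP; two barriers that lie 1.0 kcal/mol or less apart count as too close to call; 298.15 K and 1 atm, ideal gas, are the conditions of the free energies; two freely moving molecules have become one body at the saddle point, which trades translation and rotation for vibration, and the free energy counts this trade where the electronic energy does not.

The barriers in electronic energy are 7.9 kcal/mol for the propyl member and 6.5 kcal/mol for the methoxymethyl member: the methoxymethyl member has the lower barrier, by 1.4 kcal/mol.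

In free energy the barrier is 22.0 kcal/mol for the propyl member and 20.3 kcal/mol for the methoxymethyl member; the gap is 1.7 kcal/mol, and the lower barrier is the methoxymethyl member's.

Going from electronic energy to free energy, the barrier of the propyl member moves by +14.1 kcal/mol, that of the methoxymethyl member by +13.8 kcal/mol: the gap (the methoxymethyl member's barrier less the propyl member's) goes from -1.4 kcal/mol to -1.7 kcal/mol and so moves by 0.3 kcal/mol.

Among 36 counted pairs that 31 reactions of the class form, the median size of a barrier's move is 14.0 kcal/mol, that of a gap's move 0.3 kcal/mol; 0.6 kcal/mol or less is the move of eight gaps in ten; the order that is called in electronic energy, in 26 pairs, stands in free energy in 25, is turned round in none and is too close to call in 1; this pair is among those counted.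

When a further pair of the class is taken up, the gap in electronic energy stands for the gap in free energy, give or take 0.6 kcal/mol in eight cases of ten; a single barrier is another matter: its median move, 14.0 kcal/mol, is at least twice the gap's, 0.3 kcal/mol; how true the harmonic treatment is lies outside these numbers.

This pair's gap moves by 0.3 kcal/mol, within the allowance of 0.6 kcal/mol; and the order stands: the lower barrier is the methoxymethyl member's in electronic energy and in free energy.

How often such an estimate holds was counted on some computed cases of the class; for further cases it may hold less often.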